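`C[C:1](=[CH2:7])/[CH:5]=[CH:8]/C.COC(=O)[CH:6]=[CH2:3]`

Six atoms carry every change of this step: C7, C1, C5 and C8 of the diene `C[C:1](=[CH2:7])/[CH:5]=[CH:8]/C`, and C6 and C3 of the acrylate `COC(=O)[CH:6]=[CH2:3]`. At the saddle point these reacting atoms form a ring of six, with the diene s-cis and the approach exo.

What happens to the bonds? C7-C3 forms and C8-C6 forms, one at each end of the diene. C7-C1 drops to a single bond, C5-C8 drops to a single bond, and C3-C6 drops to a single bond. C1-C5 rises to a double bond. The product is `COC(=O)[C@H:6]1[C@H:8](C)[CH:5]=[C:1](C)[CH2:7][CH2:3]1`, a cyclohexene in which the ester group stands on C6 and a methyl group on the neighbouring C8.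

Where do the structures come from? The saddle point and the minima on both sides were optimised at B3LYP-D3(BJ)/def2-SVP in the gas phase. Every other level named below is a single point on those geometries.

How high is the barrier at the geometry's own level? A convention is needed at this point: unless something else is named, an energy here is an electronic energy at B3LYP-D3(BJ)/def2-SVP in the gas phase, and a barrier is counted from the separated molecules. The calculation finds a barrier in electronic energy above the separated molecules at B3LYP-D3(BJ)/def2-SVP in the gas phase that comes to 8.9 kcal/mol. Beside it stands a reaction energy in electronic energy between the separate, relaxed molecules of the two sides at B3LYP-D3(BJ)/def2-SVP in the gas phase that comes to -44.9 kcal/mol.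

What does the same method give with the other basis set? The single points yield a barrier in electronic energy above the separated molecules at B3LYP-D3(BJ)/def2-TZVP//B3LYP-D3(BJ)/def2-SVP in the gas phase that comes to 13.1 kcal/mol. Set against the starting level, going from B3LYP-D3(BJ)/def2-SVP to B3LYP-D3(BJ)/def2-TZVP//B3LYP-D3(BJ)/def2-SVP, in electronic energy in the gas phase, raises the barrier, counted from the separated molecules, by 4.2 kcal/mol. The two sides of the reaction are separated by a reaction energy in electronic energy between the separate, relaxed molecules of the two sides at B3LYP-D3(BJ)/def2-TZVP//B3LYP-D3(BJ)/def2-SVP in the gas phase that comes to -37.3 kcal/mol.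

What comes out at the next pair of levels? The computed value is a barrier in electronic energy above the separated molecules at PBE0-D3(BJ)/def2-SVP//B3LYP-D3(BJ)/def2-SVP in the gas phase that comes to 7.0 kcal/mol. As for the shift, going from B3LYP-D3(BJ)/def2-SVP to PBE0-D3(BJ)/def2-SVP//B3LYP-D3(BJ)/def2-SVP, in electronic energy in the gas phase, lowers the barrier, counted from the separated molecules, by 1.9 kcal/mol. With it comes a reaction energy in electronic energy between the separate, relaxed molecules of the two sides at PBE0-D3(BJ)/def2-SVP//B3LYP-D3(BJ)/def2-SVP in the gas phase that comes to -55.0 kcal/mol.

And its partner in the pair? Here the result is a barrier in electronic energy above the separated molecules at PBE0-D3(BJ)/def2-TZVP//B3LYP-D3(BJ)/def2-SVP in the gas phase that comes to 10.1 kcal/mol. In this case, going from B3LYP-D3(BJ)/def2-SVP to PBE0-D3(BJ)/def2-TZVP//B3LYP-D3(BJ)/def2-SVP, in electronic energy in the gas phase, raises the barrier, counted from the separated molecules, by 1.2 kcal/mol. For the reaction as a whole there is a reaction energy in electronic energy between the separate, relaxed molecules of the two sides at PBE0-D3(BJ)/def2-TZVP//B3LYP-D3(BJ)/def2-SVP in the gas phase that comes to -48.9 kcal/mol.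

What of the last pair? Its opening member has a barrier in electronic energy above the separated molecules at ωB97X-D/def2-SVP//B3LYP-D3(BJ)/def2-SVP in the gas phase that comes to 13.0 kcal/mol. Against the geometry's own level, going from B3LYP-D3(BJ)/def2-SVP to ωB97X-D/def2-SVP//B3LYP-D3(BJ)/def2-SVP, in electronic energy in the gas phase, raises the barrier, counted from the separated molecules, by 4.1 kcal/mol. The energy of reaction appears as a reaction energy in electronic energy between the separate, relaxed molecules of the two sides at ωB97X-D/def2-SVP//B3LYP-D3(BJ)/def2-SVP in the gas phase that comes to -52.6 kcal/mol.

How does the remaining level place the same saddle point? It has a barrier in electronic energy above the separated molecules at ωB97X-D/def2-TZVP//B3LYP-D3(BJ)/def2-SVP in the gas phase that comes to 16.8 kcal/mol. For this step, going from B3LYP-D3(BJ)/def2-SVP to ωB97X-D/def2-TZVP//B3LYP-D3(BJ)/def2-SVP, in electronic energy in the gas phase, raises the barrier, counted from the separated molecules, by 7.9 kcal/mol. The accompanying quantity is a reaction energy in electronic energy between the separate, relaxed molecules of the two sides at ωB97X-D/def2-TZVP//B3LYP-D3(BJ)/def2-SVP in the gas phase that comes to -45.5 kcal/mol.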